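`[H]/N=[C:7](/C)[NH2:8].N/[CH:1]=[CH:4]\O`

The bonds to be made and broken run between the labelled atoms C7, N8, C1 and C4 of `[H]/N=[C:7](/C)[NH2:8].N/[CH:1]=[CH:4]\O>>[H]/N=[C:7](/C)[C@H:1](N)[C@H:4](O)[NH2:8]`. Sorted by what happens to the bonds, this step stands with steps that start from two molecules, from a public data set, recomputed at one level, in which likewise a carbon-carbon bond forms, a carbon-nitrogen bond forms, a carbon-nitrogen bond breaks and a carbon-carbon double bond becomes a single bond. Of a structure only the changing bonds, and which of them have an atom in common, decide on membership; 10 non-hydrogen atoms is the largest member's size.

One molecule, `[H]/N=[C:7](/C)[NH2:8]`, is an amidine. Its C7 carries a methyl group, a doubly bonded imine nitrogen with one hydrogen, and the amino nitrogen N8 with two hydrogens. The other molecule, `N/[CH:1]=[CH:4]\O`, is a two-carbon alkene with one substituent at each end: C1 carries an amino group and one hydrogen, C4 carries a hydroxyl group and one hydrogen. Two new bonds join the molecules. C7-C1 forms, between the amidine carbon and the amino-bearing end of the alkene. N8-C4 forms, between the amidine's amino nitrogen and the hydroxyl-bearing end. C7-N8 breaks, and C4-C1 drops to a single bond. At the saddle point the reacting atoms C7, C1, C4 and N8 stand in a ring of four atoms. The product, `[H]/N=[C:7](/C)[C@H:1](N)[C@@H:4]([NH2:8])O`, is open-chain: C7 now bears C1 where it bore N8, C1 bears C7, its amino group and one hydrogen, and C4 bears N8 as a new amino group beside its hydroxyl group and one hydrogen. C1 and C4 are both stereocentres as drawn.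

In this class two molecules meet at the saddle point; level, geometries and harmonic frequencies: B3LYP-D3(BJ)/def2-SVP, gas phase; both barriers count from the separated molecules. To the electronic barrier is added the change in zero-point energy, the energy that a molecule's vibrations keep even at absolute zero. The electronic barrier of this step, 43.7 kcal/mol, becomes 44.6 kcal/mol with zero-point energy: the correction amounts to +0.9 kcal/mol. In the 210 steps counted for this class the median correction is +1.1 kcal/mol, four in five from +0.3 kcal/mol to +1.9 kcal/mol; this step's correction lies inside that range. An estimate for a further step of the class: its electronic barrier and 1.1 kcal/mol on top, give or take 0.8 kcal/mol; at least four counted steps in five bear that out. On this step the rule predicts 44.8 kcal/mol, the calculation finds 44.6 kcal/mol, 0.2 kcal/mol away, inside the margin.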